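The ring of atoms in which the bonds change belongs to this step: `C[CH:6]=[N+:9]=[N-:7].C/[CH:2]=[N:1]/C>>C[C@@H:6]1[N:9]=[N:7][N:1](C)[C@H:2]1C`. As drawn, from left to right, this step is a 1,3-dipolar cycloaddition of a diazo compound to an imine. At the saddle point C6, N9, N7, N1 and C2 make up that ring of five reacting atoms. In the diazo compound, `C[CH:6]=[N+:9]=[N-:7]`, C6 carries a methyl group and a hydrogen and is doubly bonded to N9, which bears the formal positive charge; N9 is doubly bonded to the terminal N7, which bears the formal negative charge. The imine, `C/[CH:2]=[N:1]/C`, is drawn as its E isomer, with a methyl group and a hydrogen on C2 and a methyl group on N1. C6-C2 forms and N7-N1 forms, while C6-N9 and C2-N1 each drops to a single bond. The new ring of the product, `C[C@@H:6]1[N:9]=[N:7][N:1](C)[C@H:2]1C`, carries no formal charge; C6 and C2 are now stereocentres, and N1 bears three single bonds. In this class two molecules meet at the saddle point; its barriers here are measured from the separated molecules, at B3LYP-D3(BJ)/def2-SVP, gas phase, on that level's own geometries and harmonic frequencies. At absolute zero the vibrations still hold energy, the zero-point energy; its change up to the saddle point corrects the electronic barrier. In electronic energy the barrier is 15.8 kcal/mol, with zero-point energy 17.6 kcal/mol: this step's correction comes to +1.8 kcal/mol. Over 67 counted steps of the class: a median correction of +1.7 kcal/mol, +1.3 kcal/mol to +2.1 kcal/mol for four in five; this step's correction lies inside that range. Adding 1.7 kcal/mol to the electronic barrier of each of these steps gave the one with zero-point energy to within 0.4 kcal/mol in at least four cases in five: the margin to keep. For this step the sum is 17.5 kcal/mol, the computed barrier 17.6 kcal/mol: a gap of 0.1 kcal/mol, inside the margin.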